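The bonds to make and break, in `CC[C:4](=[O:9])/[CH:1]=[C:5](/C)[O:7][C:6](=O)C1CC1>>CC/[C:4]([O:9][C:6](=O)C1CC1)=[CH:1]/[C:5](C)=[O:7]`: O9-C6 forms and O7-C6 breaks. As drawn, from left to right, this step is a 1,5-shift of an acyl group between the two oxygens of an enol ester of a 1,3-dicarbonyl compound.

Go through the reactant atom by atom. O7 is the ester oxygen, with a single bond to C5 and a single bond to C6. C6 is the acyl carbon; it bears a doubly bonded oxygen and a cyclopropyl group, and both stay on it through the step. C5 is the enol carbon, with a double bond to C1, a single bond to O7 and a methyl group. C1 is the middle carbon of the chain and bears one hydrogen. C4 is the ketone carbon, with a double bond to O9, a single bond to C1 and an ethyl group. As drawn, C4 and O7 stand on the same side of the C1-C5 double bond.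

Note to self: read the backbone as O9, C4, C1, C5, O7, five atoms with an oxygen at each end. The acyl group sits on the O7 end in the reactant and on the O9 end in the product.

The rest of the bookkeeping belongs to the backbone. C4-C1 rises to a double bond. C5-O7 rises to a double bond. O9-C4 drops to a single bond. C1-C5 drops to a single bond.

In the product the two ends have swapped roles. C4 is now the enol carbon, with the ethyl group, the double bond to C1 and a single bond to O9. C5 is now the ketone carbon, with the methyl group and O7 as its doubly bonded oxygen. O9 now carries the acyl group, and O9 and C5 stand on the same side of the C4-C1 double bond.

Each side of the step has one ketone and one enol ester. What tells them apart is the substituent at the enol end: methyl in the reactant, ethyl in the product. Every atom is neutral as drawn on both sides.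

Energies are electronic, at B3LYP-D3(BJ)/def2-SVP in the gas phase, counted from the minimum at the reactant end of the path; how far a bond has come means the share made of its change in Wiberg bond order between the path's two ends. 14.3 kcal/mol is the barrier, +0.6 kcal/mol the reaction energy. At the saddle point O9-C6 measures 1.72 Å (bond order 0.49) and O7-C6 measures 1.72 Å (bond order 0.49). The 73 steps of its class, computed alike, have a median of 50% for how far the two forming and breaking bonds have come at the saddle point, and eight of ten lie between 49% and 51%; here it is 50% on the mean: this step lies at that median. Up to a reaction energy of +0.3 kcal/mol, their median, these steps make up the half with the lower reaction energies, with saddle points at a median of 50%; the other half at 51%: within a point of each other: in this class the two halves do not part; this step is of the half with the higher reaction energies. Three classes, computed alike and ordered by their median reaction energies, each with that median and, behind it, the median of how far the bonds have come at its saddle points: a 1,3-dipolar cycloaddition of a nitrile oxide to an alkene, 1,461 steps: -34.6 kcal/mol, 26%; a [2+2] cycloaddition of two ketenes to a 4-alkylidene beta-lactone (the diketene type), 251 steps: -30.8 kcal/mol, 33%; this step's class, 73 steps: +0.3 kcal/mol, 50%. Eight of ten or more of the steps of this step's class keep within one point of its median; allow for as much on a next step of the class. At the more reliable ωB97M-V/def2-TZVP the median reaction energy for the 1,3-dipolar cycloaddition of a nitrile oxide to an alkene would be about -45 kcal/mol in place of -34.6 kcal/mol.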